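Let us start with what hangs on the atoms that react in `Fc1ccc([N:1]=[N+:6]=[N-:5])cc1.C/[CH:2]=[CH:9]\CC#N>>C[C@H:2]1[N:5]=[N:6][N:1](c2ccc(F)cc2)[C@H:9]1CC#N`. On the azide, N1 carries a para-fluorophenyl ring, N6 stands in the middle of the nitrogen chain, and N5 at its open end carries no group at all. On the alkene, C2 carries a methyl group and one hydrogen; C9 carries one hydrogen and a methylene group, and that methylene holds the cyano group. So the two alkene carbons differ in what they bear, and the two ends of the azide differ too: one end has the aryl ring, the other is bare. The formal charges in the drawing sit on N6, plus, and on N5, minus. The drawing pairs the ends in a definite way: N1 goes to C9, and N5 goes to C2.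

The step drawn here, read from left to right, is a 1,3-dipolar cycloaddition of an azide to an alkene.

Two bonds form, N1-C9 and N5-C2. The product holds a five-membered ring, with the fluorophenyl ring on N1, the methyl group on C2, and the methylene with its cyano group on C9. In the drawing, C9-C2 drops to a single bond and N1-N6 drops to a single bond, and the formal charges are gone from the product.

From here on, unless the sentence names something else, read every energy as electronic energy at B3LYP-D3(BJ)/def2-SVP in the gas phase and every barrier as measured from the complex of the two partners. As for the bookkeeping, the charges are IAO charges and the bond orders are of Wiberg's kind, in the IAO basis.

We now walk along the stretch of the path in which the bonds change, from the reactant end toward the product end. Let us keep our eyes on two pairs of atoms, N1 with C9 and N5 with C2. 1% into the stretch of the path in which the bonds change, the electronic energy at B3LYP-D3(BJ)/def2-SVP in the gas phase stands at 9.7 kcal/mol above the complex of the two partners; N1-C9 is 2.54 Å long (bond order 0.05), N5-C2 is 2.57 Å long (0.06).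

Where does the transition state lie on this stretch? 43% of the stretch of the path in which the bonds change lies before the transition state.

How high is that pass? The calculation gives a 19.2 kcal/mol barrier at B3LYP-D3(BJ)/def2-SVP in the gas phase, in electronic energy, above the complex of the two partners. Beside it stands a 24.4 kcal/mol barrier at ωB97M-V/def2-TZVP//B3LYP-D3(BJ)/def2-SVP in the gas phase, in electronic energy, above the complex of the two partners.

How far along are the two forming bonds at the transition state? At the transition state the two forming bonds stand, on average, at 36% of their change in bond order; under 40% counts as early and over 60% as late, so it is early; the per cent of the stretch measures something else, the place on the way. Along the path the bonds change in one stage.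

Now the same atoms again, N1 with C9 and N5 with C2, on the other side of the transition state. 77% into the stretch of the path in which the bonds change, the electronic energy at B3LYP-D3(BJ)/def2-SVP in the gas phase stands at 6.3 kcal/mol above the complex of the two partners; N1-C9 is 1.88 Å long (bond order 0.68), N5-C2 is 1.69 Å long (0.81). From the point at 77% of that stretch the energy has 27.3 kcal/mol yet to fall to the minimum at the product end of the path. For the whole step the calculation finds a reaction energy of -21.0 kcal/mol at B3LYP-D3(BJ)/def2-SVP in the gas phase, in electronic energy, between the minima at the two ends of the path.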